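Notes to self on one odd-looking step, starting from the drawing: `C/[CH:2]=[C:5](/C)N.N[CH2:3][CH:8]=O>>C[C@@H:2]([CH:8]=O)[C@:5](C)(N)[CH2:3]N`. In the molecule with the double bond, C2 carries a methyl group and a hydrogen, while C5 carries a methyl group and an amino group. In the other molecule, C3 is a methylene carbon bearing an amino group, and it is bonded to C8, the aldehyde carbon.

Now compare the two sides of the arrow. On the right, C5 holds the aminomethyl group and C2 holds the aldehyde group. So C3-C5 is a new bond, C8-C2 is a new bond, C3-C8 breaks, and C5-C2 drops to a single bond. All of this happens in the same step. At the saddle point, the reacting atoms C2, C5, C3 and C8 form a ring of four atoms.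

The saddle point and the minima on both sides were optimised at B3LYP-D3(BJ)/def2-SVP, and every other level here is a single point on those geometries. Two things are open. How high is the barrier to this reorganisation? And how far does its number differ from one level to the next?

What follows is electronic energy at B3LYP-D3(BJ)/def2-SVP in the gas phase wherever nothing else is named, with each barrier counted from the separated molecules.

Shifts come before heights, beginning with the level whose name stands closest to that of the geometry's own level. Going from B3LYP-D3(BJ)/def2-SVP to B3LYP/def2-SVP//B3LYP-D3(BJ)/def2-SVP, in electronic energy in the gas phase, raises the barrier, counted from the separated molecules, by 8.9 kcal/mol.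

Next are the two remaining levels. Take them one at a time. Going from B3LYP-D3(BJ)/def2-SVP to M06-2X/def2-TZVP//B3LYP-D3(BJ)/def2-SVP, in electronic energy in the gas phase, raises the barrier, counted from the separated molecules, by 8.9 kcal/mol. Then the remaining one: going from B3LYP-D3(BJ)/def2-SVP to ωB97M-V/def2-TZVP//B3LYP-D3(BJ)/def2-SVP, in electronic energy in the gas phase, raises the barrier, counted from the separated molecules, by 8.9 kcal/mol.

As for the heights themselves, on the geometries optimised at B3LYP-D3(BJ)/def2-SVP, the saddle point's and those of the minima on both sides, the barrier in electronic energy above the separated molecules in the gas phase comes to 39.1 kcal/mol at B3LYP-D3(BJ)/def2-SVP, 47.9 kcal/mol at B3LYP/def2-SVP, 48.0 kcal/mol at M06-2X/def2-TZVP and 48.0 kcal/mol at ωB97M-V/def2-TZVP.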